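`CCOC(=O)[C:9]1=[CH:7][C@H:5]2[C:4](=O)[O:6][C@@H:3]1[C:8](C(F)(F)F)=[CH:2]2`

Student: What becomes of this bridged lactone, and how high is the climb?

Let us begin with the groups as drawn. C9 carries the ester group and is double-bonded to C7. C8 carries the trifluoromethyl group and is double-bonded to C2. C3 stands between these two substituted carbons and holds the ring oxygen O6. C5 is joined to C7 and C2 and holds the carbonyl carbon C4. So C4 and O6 form a lactone bridge that spans C5 and C3 across the carbocycle.

The step as drawn is `CCOC(=O)[C:9]1=[CH:7][C@H:5]2[C:4](=O)[O:6][C@@H:3]1[C:8](C(F)(F)F)=[CH:2]2>>O=[C:4]=[O:6].CCOC(=O)[c:9]1[cH:3][c:8](C(F)(F)F)[cH:2][cH:5][cH:7]1`. The step drawn here, read from left to right, is a retro-Diels-Alder loss of carbon dioxide from the bicyclic adduct of a 2-pyrone and an alkyne. Comparing the two sides, C5-C4 and C3-O6 break. C4 and O6 leave in carbon dioxide. The carbocycle becomes a benzene ring that bears both groups.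

From these structures alone, what would one look for? The forecaster reasoned that the new benzene ring and the release of carbon dioxide would give a very large driving force. The forecaster concluded that the transition state should come early. The forecaster expected one passage over a single saddle. The forecaster argued that the carbon-oxygen bond would be the weaker of the two, so C3-O6 should change first and C5-C4 should lag. From the lactone bridge the forecaster guessed a value for the barrier.

Now to the calculation. The level is B3LYP-D3(BJ)/def2-SVP in the gas phase and the energies are given in electronic energy, unless something else is named; a barrier is counted from the minimum at the reactant end of the path. The charges are IAO charges and the bond orders are of Wiberg's kind, in the IAO basis. Keep your eye on C5-C4 and C3-O6, the two bonds of the bridge. 1% into the stretch of the path in which the bonds change, the electronic energy at B3LYP-D3(BJ)/def2-SVP in the gas phase stands at 3.8 kcal/mol above the minimum at the reactant end of the path; C5-C4 is 1.59 Å long (bond order 0.86), C3-O6 is 1.55 Å long (0.84).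

Where does the transition state lie? The transition state comes at 35% of the stretch of the path in which the bonds change. The blind forecast that the transition state would be early does not hold: the two breaking bonds have made 40% of their change in bond order at the transition state, on average: by that measure (under 40% early, over 60% late) it is central; where it lies on the way, in per cent of the stretch, is another measure.

How high is that saddle point? The calculation gives a barrier of 19.3 kcal/mol in electronic energy above the minimum at the reactant end of the path at ωB97M-V/def2-TZVP//B3LYP-D3(BJ)/def2-SVP in the gas phase. For the path itself it gives a barrier of 14.8 kcal/mol in electronic energy above the minimum at the reactant end of the path at B3LYP-D3(BJ)/def2-SVP in the gas phase. The blind forecast of 24.0 kcal/mol for the barrier in electronic energy above the minimum at the reactant end of the path at B3LYP-D3(BJ)/def2-SVP in the gas phase lies 9.2 kcal/mol over the calculated value.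

Now the shape of the path. The blind forecast that the path would run in one stage holds: the path runs in one stage.

Do C3-O6 and C5-C4 change together or one after the other? C3-O6 reaches half of its change at 37% of the stretch of the path in which the bonds change. C5-C4 reaches half of its change at 47% of that stretch. The blind forecast that C3-O6 would change before C5-C4 along the path has the numbers leaning its way: they put C3-O6 ahead, though not by enough on every measure for a firm call.

Past the saddle point, return to C5-C4 and C3-O6. 47% into the stretch of the path in which the bonds change, the electronic energy at B3LYP-D3(BJ)/def2-SVP in the gas phase stands at 12.3 kcal/mol above the minimum at the reactant end of the path; C5-C4 is 1.91 Å long (bond order 0.44), C3-O6 is 1.98 Å long (0.31).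

The point at 47% of that stretch is not the path's end: its energy stands 65.5 kcal/mol above the minimum at the product end of the path. For the whole step the calculation arrives at a reaction energy of -53.2 kcal/mol in electronic energy between the minima at the two ends of the path at B3LYP-D3(BJ)/def2-SVP in the gas phase.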